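Start with the groups around the reacting atoms in `c1cc(/[N:8]=[CH:3]/[C:5]2=[C:1]([CH3:6])CCC2)ccn1>>c1cc([NH:8]/[CH:3]=[C:5]2/CCC[C:1]2=[CH2:6])ccn1`. On the left, N8 carries a pyridine ring, attached at the ring carbon para to the ring nitrogen, and is doubly bonded to C3. C3 bears one hydrogen and is singly bonded to C5. C5 and C1 are the two alkene carbons of a five-membered carbocycle, and C1 carries the methyl carbon C6, one of whose three hydrogens is H6. As drawn, from left to right, this step is a [1,5] sigmatropic shift of hydrogen from a methyl group, cis to the imine carbon and facing the lone pair of nitrogen, to the nitrogen of a 1-azadiene, giving a dienamine. H6-C6 breaks and H6-N8 forms. Along the chain from C6 to N8, C6-C1 rises to a double bond, C1-C5 drops to a single bond, C5-C3 rises to a double bond and C3-N8 drops to a single bond. In the product `[CH2:6]=[C:1]1CCC/[C:5]1=[CH:3]/[NH:8]c1ccncc1`, N8 is an amine nitrogen bearing the former H6, the pyridine ring and C3, and C6 is a methylene end with two hydrogens. The five-membered carbocycle now bears two exocyclic double bonds, on neighbouring carbons C1 and C5. The geometries come from B3LYP-D3(BJ)/def2-SVP; the barriers, electronic energies in the gas phase, count from the reactant at its lowest located minimum. From B3LYP/def2-SVP to B3LYP-D3(BJ)/def2-SVP this step's barrier goes from 26.4 kcal/mol to 25.5 kcal/mol: by -0.9 kcal/mol. In its class the 193 steps computed alike have a median move of -0.7 kcal/mol; the middle eight tenths reach from -1.4 kcal/mol to -0.4 kcal/mol: this step lies inside that span. For a next step computed alike, put the B3LYP-D3(BJ)/def2-SVP barrier at the B3LYP/def2-SVP barrier plus the class's median, allowance 0.7 kcal/mol: for eight of ten or more of the counted steps the allowance was enough. Left as they are, this step's two barriers are 0.9 kcal/mol apart; adding the median gives 25.7 kcal/mol and leaves 0.2 kcal/mol: within the allowance. This step is one of the 193 steps counted.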